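`C/[CH:9]=[CH:7]/[CH2:8][CH2:5]/[CH:1]=[CH:6]/OC(F)(F)F>>C[C@@H:9]([CH:7]=[CH2:8])[C@@H:6](OC(F)(F)F)[CH:1]=[CH2:5]`

`C/[CH:9]=[CH:7]/[CH2:8][CH2:5]/[CH:1]=[CH:6]/C(N)=O>>C[C@@H:9]([CH:7]=[CH2:8])[C@@H:6](C(N)=O)[CH:1]=[CH2:5]`

As drawn, from left to right, either reaction is a Cope rearrangement.

Common to the trifluoromethoxy member and the carbamoyl member is the skeleton: each reactant is an open-chain diene in which six labelled carbons run C9, C7, C8, C5, C1, C6, with double bonds at C9-C7 and C1-C6 and the two methylene carbons C8 and C5 between them. C9 carries a methyl group in both molecules, and both double bonds are drawn trans. The bond changes are also common to the two members. C9-C6 forms, joining the two ends of the labelled run, and C8-C5 breaks at its middle. C7-C8 rises to a double bond and C5-C1 rises to a double bond, while C9-C7 drops to a single bond and C1-C6 drops to a single bond. The one group that differs sits on C6, an atom at which the new bond forms. In the trifluoromethoxy member, C6 bears an oxygen that carries a trifluoromethyl group; in the carbamoyl member, C6 bears a carbonyl carbon that carries an amino group. Each product is again a diene, with terminal double bonds C7-C8 and C5-C1 attached to the neighbouring carbons C9 and C6. C9 bears the methyl group, C6 bears the varied group, and both are stereocentres as drawn.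

The geometries come from B3LYP-D3(BJ)/def2-SVP for both kinds of energy, the harmonic frequencies from the same level; no lower barrier is named where the two lie within 1.0 kcal/mol; every barrier below is computed at B3LYP-D3(BJ)/def2-SVP in the gas phase; the zero of both barriers is the reactant at its lowest located minimum; the free energies are for 298.15 K, each molecule taken as an ideal gas at 1 atm.

The trifluoromethoxy member's barrier stands at 34.1 kcal/mol and the carbamoyl member's at 32.1 kcal/mol in electronic energy; between the two lies a gap of 2.0 kcal/mol, the carbamoyl member being the lower.

In free energy the calculation gives 35.4 kcal/mol for the trifluoromethoxy member and 33.5 kcal/mol for the carbamoyl member; between the two lies a gap of 1.9 kcal/mol, the carbamoyl member being the lower.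

Going from electronic energy to free energy, the barrier of the trifluoromethoxy member moves by +1.3 kcal/mol, that of the carbamoyl member by +1.4 kcal/mol; with its sign, as the carbamoyl member's barrier less the trifluoromethoxy member's, the gap reads -2.0 kcal/mol and then -1.9 kcal/mol: a move of 0.1 kcal/mol.

With 249 pairs of 192 reactions of this class counted, a single barrier moves by a median of 0.7 kcal/mol, the gap of a pair by a median of 0.4 kcal/mol, signs left aside; eight of ten gaps keep within 0.7 kcal/mol; 150 of the pairs have a gap that is called in electronic energy: in free energy the order is kept in 139 of these, turned round in none and too close to call in 11; the count holds this pair too.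

Where a further pair of the class comes in, what the gap is in electronic energy serves as the estimate in free energy, and 0.7 kcal/mol is what eight of ten keep within; the barriers themselves move somewhat further: 0.7 kcal/mol in the median against 0.4 kcal/mol, less than twice as far; how true the harmonic treatment is lies outside these numbers.

The gap of this pair moves by 0.1 kcal/mol, which lies within the 0.7 kcal/mol of eight in ten; the carbamoyl member has the lower barrier in electronic energy and in free energy alike: the order holds.

How often such an estimate holds was counted on some computed cases of the class; for further cases it may hold less often.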